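The forecaster saw the structures, the bonds that change, the level and the medium. It saw none of the calculation's numbers. I begin from the same drawing. The step as drawn is `C[CH2:5][C:6](=O)O.NC(O)[CH:1]=[CH2:8]>>C[CH2:5][CH2:8][CH:1](C(N)O)[C:6](=O)O`. Partner A is `C[CH2:5][C:6](=O)O`, which bears C5 and C6, and partner B is `[CH2:8]=[CH:1]C(N)O`, which bears C1 and C8. C6 is the carboxyl carbon and C5 is the methylene carbon beside it. C1 carries the carbon that holds the amino and hydroxyl groups, and C8 is the terminal methylene. I read off the changes. C5-C6 breaks. C1-C6 forms and C8-C5 forms. C1-C8 drops to a single bond. The reacting atoms make a ring of four atoms at the transition state.

Now the expectations. The forecaster reasoned that two sigma electrons and two pi electrons would meet in a four-center geometry. It thought the orbitals would be mismatched. The forecaster argued that a strong sigma bond would have to stretch as well. The forecaster judged the barrier above the complex from the mismatch and the stretch. The forecaster pictured both forming bonds near the usual length for a four-center transition state. It expected C1-C6 to be the shorter of the two because the acyl carbon should be the more electrophilic center. The forecaster reasoned that bond making and bond breaking would be about equally far along. It expected a transition state in the middle of the path.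

I leave the forecast there and go to the optimised saddle point. I take one bond at a time. C1-C6 comes up now. The optimised structure has C1-C6 at 1.90 Å at the transition state, against C1-C6 at 1.54 Å at the product end of the path. The blind forecast of 2.15 Å for C1-C6 at the transition state is 0.25 Å longer than the calculated value. Now the other new bond. The saddle point holds C8-C5 at 2.28 Å, against C8-C5 at 1.53 Å at the product end of the path. The blind forecast of 2.25 Å for C8-C5 at the transition state is 0.03 Å shorter than the calculated value and counts as a hit. Side by side, C8-C5 at the transition state, 2.28 Å, is longer than C1-C6, 1.90 Å. The bond being broken comes next. The calculation has C5-C6 at 1.52 Å at the reactant end of the path and C5-C6 at 2.05 Å at the transition state. C5-C6 at the transition state, 2.05 Å, is shorter than C8-C5, 2.28 Å.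

Lengths are settled, and I turn to bond orders. By bond order is meant the Wiberg bond order in the IAO basis, by charge the IAO charge, at B3LYP-D3(BJ)/def2-SVP. How far has each bond come? C1-C6 stands at 49% of its change in bond order at the transition state, C8-C5 stands at 28% of its change in bond order, and C5-C6 stands at 57% of its change in bond order. The three forming and breaking bonds have made 45% of their change in bond order on average. The blind forecast that the transition state would be central holds: the transition state is central. I look at the two forming bonds once more. The bond order of C1-C6 at the transition state, 0.46, is larger than that of C8-C5, 0.28. The old double bond keeps a C1-C8 bond order of 1.25 at the transition state.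

Charge moves as well. Partner A has taken up 0.21 e of charge at the transition state, and partner B has given up 0.21 e of charge at the transition state. On C8 the calculation has -0.29 e on C8 at the reactant end of the path and -0.13 e on C8 at the transition state. Which orbital pair lies closer? The gap from the HOMO of partner B to the LUMO of partner A at B3LYP-D3(BJ)/def2-SVP, 7.0 eV, is smaller than the gap from the HOMO of partner A to the LUMO of partner B at B3LYP-D3(BJ)/def2-SVP, 7.6 eV.

Now the energies. Unless something else is named, an energy here is an electronic energy at ωB97M-V/def2-TZVP on geometries from B3LYP-D3(BJ)/def2-SVP in the gas phase, and a barrier is counted from the complex of the two partners. What does it cost to distort the partners? The electronic distortion energy of partner A at B3LYP-D3(BJ)/def2-SVP in the gas phase, 70.5 kcal/mol, is larger than that of partner B, 13.1 kcal/mol. Next comes an electronic interaction energy of 1.1 kcal/mol between the two distorted partners at the transition state at B3LYP-D3(BJ)/def2-SVP in the gas phase. For the whole step the calculation reports a -20.0 kcal/mol reaction energy in electronic energy between the minima at the two ends of the path at ωB97M-V/def2-TZVP//B3LYP-D3(BJ)/def2-SVP in the gas phase. Last comes the climb itself. On the geometries optimised at B3LYP-D3(BJ)/def2-SVP, the saddle point's and those of the minima on both sides, the barrier in electronic energy above the complex of the two partners in the gas phase comes to 94.4 kcal/mol at B3LYP-D3(BJ)/def2-SVP, 96.7 kcal/mol at M06-2X/def2-TZVP and 98.0 kcal/mol at ωB97M-V/def2-TZVP. The blind forecast of 75.0 kcal/mol for the barrier in electronic energy above the complex of the two partners at ωB97M-V/def2-TZVP//B3LYP-D3(BJ)/def2-SVP in the gas phase lies 23.0 kcal/mol under the calculated value.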